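Which groups sit on the reacting atoms of `CC[C:3](=O)[O:4]/[CH:9]=[N:8]/c1ccc(Cl)cc1>>CC[C:3](=O)[N:8](c1ccc(Cl)cc1)[CH:9]=[O:4]`? The carbonyl carbon C3 bears an ethyl group and a doubly bound oxygen, and its third neighbour is O4. O4 links C3 to C9, a carbon that carries one hydrogen and a double bond to N8. N8 bears a para-chlorophenyl ring. C3 and N8 stand at the two ends of the chain C3, O4, C9, N8, three bonds apart.

As drawn, from left to right, this step is a Mumm rearrangement.

Which bonds change between these atoms? A new bond N8-C3 forms, and O4-C3 breaks. C9-O4 rises to a double bond, and C9-N8 drops to a single bond.

What is new in the product, `CC[C:3](=O)[N:8]([CH:9]=[O:4])c1ccc(Cl)cc1`? This molecule is an imide. N8 now has three carbon neighbours: C3 of the propanoyl group, C9 and a carbon of the ring. C9 is now a formyl carbon, with O4 as its carbonyl oxygen.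

In the steps of this class one molecule passes through the saddle point; either barrier is a height above the reactant at its lowest located minimum; energies, harmonic frequencies and geometries are from B3LYP-D3(BJ)/def2-SVP, gas phase. At absolute zero the vibrations still hold energy, the zero-point energy; its change up to the saddle point corrects the electronic barrier. The correction of -0.6 kcal/mol carries this step's electronic barrier, 22.1 kcal/mol, to the barrier with zero-point energy, 21.5 kcal/mol. Four in five corrections among 155 counted steps of this class fall between -1.1 kcal/mol and -0.6 kcal/mol; the median is -0.8 kcal/mol; the step told here lies at the upper end of that range. With only the electronic barrier of a further step in hand: take off 0.8 kcal/mol, keep 0.3 kcal/mol as margin; at least four of five counted steps lay inside. Here: 21.3 kcal/mol with the median correction, 21.5 kcal/mol by the calculation: 0.2 kcal/mol apart, inside the margin.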